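How does this open chain close up into two rings, and how high is the climb on the way?

Read the groups off the drawing: `FC(F)(F)/[CH:1]=[CH:7]/CCC/[CH:5]=[CH:3]/[CH:9]=[CH:4]/F>>FC(F)(F)[C@@H:1]1[C@H:4](F)[CH:9]=[CH:3][C@@H:5]2CCC[C@H:7]21`. C1 carries the trifluoromethyl group and is double-bonded to C7. C4 carries the fluorine. C5 is double-bonded to C3, C3 is joined to C9, and C9 is double-bonded to C4. Three methylene groups link C7 to C5. Two bonds form, C4-C1 and C5-C7. C9-C3 rises to a double bond, while C4-C9, C3-C5 and C1-C7 each drop to a single bond. The product holds a six-membered ring fused to a five-membered ring.

As drawn, from left to right, this step is an intramolecular Diels-Alder reaction.

From the structures the forecaster reasoned that C4-C1 and C5-C7 would both close in one stage, with no discrete intermediate. The forecaster expected C5-C7 to change before C4-C1. It reasoned that the bond to the carbon remote from the trifluoromethyl group should develop first. It argued that the three methylene groups would hold C5 and C7 close, and that the fluorine on C4 would make bonding there lag. The forecaster judged that the trifluoromethyl group would activate C1-C7 only modestly. It reasoned that the methylene link would remove much of the usual cost of bringing the reacting ends together. The forecaster inferred a barrier from these two points. The transition state should sit near the middle of the path, with the forming bonds as far from their final lengths as from their starting distances.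

Now to the calculation, where two conventions come in. What follows is electronic energy at B3LYP-D3(BJ)/def2-SVP in the gas phase, with each barrier counted from the minimum at the reactant end of the path, wherever nothing else is named. By bond order is meant the Wiberg bond order in the IAO basis, by charge the IAO charge.

Watch the pairs C4-C1 and C5-C7. 2% into the stretch of the path in which the bonds change, the electronic energy at B3LYP-D3(BJ)/def2-SVP in the gas phase stands at 11.6 kcal/mol above the minimum at the reactant end of the path; C4-C1 is 2.79 Å long (bond order 0.05), C5-C7 is 2.64 Å long (0.06).

Where does the transition state lie? The transition state is reached at 48% of the stretch of the path in which the bonds change. The blind forecast that the transition state would be central does not hold: the two forming bonds have made 36% of their change in bond order at the transition state, on average: by that measure (under 40% early, over 60% late) it is early; where it lies on the way, in per cent of the stretch, is another measure.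

How high is the climb to that point? The calculation gives a barrier of 24.8 kcal/mol at ωB97M-V/def2-TZVP//B3LYP-D3(BJ)/def2-SVP in the gas phase, in electronic energy, above the minimum at the reactant end of the path. Beside it stands a barrier of 20.7 kcal/mol at B3LYP-D3(BJ)/def2-SVP in the gas phase, in electronic energy, above the minimum at the reactant end of the path. The blind forecast of 24.0 kcal/mol for the barrier in electronic energy above the minimum at the reactant end of the path at B3LYP-D3(BJ)/def2-SVP in the gas phase turned out 3.3 kcal/mol too high.

How many stages does the path run in? The blind forecast that the path would run in one stage holds: the path runs in one stage.

Do C5-C7 and C4-C1 change together or one after the other? C5-C7 reaches half of its change at 55% of the stretch of the path in which the bonds change; C4-C1 reaches half of its change at 59% of that stretch. The blind forecast that C5-C7 would change before C4-C1 along the path stays open: the calculation does not settle it.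

Return now to the pairs C4-C1 and C5-C7. 75% into the stretch of the path in which the bonds change, the electronic energy at B3LYP-D3(BJ)/def2-SVP in the gas phase stands at 7.4 kcal/mol above the minimum at the reactant end of the path; C4-C1 is 2.06 Å long (bond order 0.69), C5-C7 is 1.82 Å long (0.79).

From the point at 75% of that stretch the energy has 36.9 kcal/mol yet to fall to the minimum at the product end of the path. The step carries a reaction energy of -29.5 kcal/mol at B3LYP-D3(BJ)/def2-SVP in the gas phase, in electronic energy, between the minima at the two ends of the path.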